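In `CO/[CH:5]=[CH:3]/[CH:6]=[CH2:9].c1cc(C[CH:7]=[O:4])ccn1>>CO[C@@H:5]1[CH:3]=[CH:6][CH2:9][C@H:7](Cc2ccncc2)[O:4]1`, a methoxy group sits on C5, one end of a chain of four carbons in which C3-C5 and C9-C6 are drawn as double bonds. The other end of that chain, C9, is a methylene end that carries no substituent. The second molecule is an aldehyde: its carbonyl carbon C7 carries one hydrogen and a methylene group, and that methylene group links C7 to a pyridine ring at the position opposite the ring nitrogen. The carbonyl oxygen O4 bears no substituent. On the product side the methoxy group still stands on C5, which now also carries O4, and the pyridine ring, with its methylene link, still hangs from C7, the other neighbour of O4. Reading the two sides against each other, two bonds form, C9-C7 and C5-O4, and a six-membered ring closes through C5, C3, C6, C9, C7 and O4. In the drawing, C3-C5 drops to a single bond, C9-C6 drops to a single bond and C7-O4 drops to a single bond, while C6-C3 rises to a double bond. The step drawn here, read from left to right, is a hetero-Diels-Alder reaction of a diene with a heterodienophile.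

The saddle point and the minima on both sides were optimised at B3LYP-D3(BJ)/def2-SVP, and every other level in this account is a single point on those geometries. At the saddle point the reacting atoms form a ring of six atoms, and the shape is endo. How high is the barrier of this step, and what does each further level do to it? What reaction energy does each level give? Here the level is B3LYP-D3(BJ)/def2-SVP in the gas phase, energies are told in electronic energy and a barrier is measured from the separated molecules, save where something else is named.

The opening single point keeps the basis set of the optimisation and changes the functional: set against B3LYP-D3(BJ)/def2-SVP, ωB97X-D/def2-SVP//B3LYP-D3(BJ)/def2-SVP raises the barrier, counted from the separated molecules, by 2.5 kcal/mol; both barriers are in electronic energy in the gas phase. With functional and basis set both changed, set against B3LYP-D3(BJ)/def2-SVP, M06-2X/6-311+G(d,p)//B3LYP-D3(BJ)/def2-SVP raises the barrier, counted from the separated molecules, by 4.8 kcal/mol; both barriers are in electronic energy in the gas phase. A third pairing of functional and basis set remains, and set against B3LYP-D3(BJ)/def2-SVP, PBE0-D3(BJ)/def2-TZVP//B3LYP-D3(BJ)/def2-SVP raises the barrier, counted from the separated molecules, by 1.2 kcal/mol; both barriers are in electronic energy in the gas phase.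

Now the barriers themselves, in the same order of levels, starting from the level of the optimisation. This step has a barrier of 10.5 kcal/mol in electronic energy above the separated molecules at B3LYP-D3(BJ)/def2-SVP in the gas phase. The next entry in the sequence is a barrier of 13.0 kcal/mol in electronic energy above the separated molecules at ωB97X-D/def2-SVP//B3LYP-D3(BJ)/def2-SVP in the gas phase. Then comes a barrier of 15.3 kcal/mol in electronic energy above the separated molecules at M06-2X/6-311+G(d,p)//B3LYP-D3(BJ)/def2-SVP in the gas phase. The sequence closes with a barrier of 11.7 kcal/mol in electronic energy above the separated molecules at PBE0-D3(BJ)/def2-TZVP//B3LYP-D3(BJ)/def2-SVP in the gas phase.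

What separates the two sides of the step, once the new ring is closed and relaxed? The starting entry is a reaction energy of -29.4 kcal/mol in electronic energy between the separate, relaxed molecules of the two sides at B3LYP-D3(BJ)/def2-SVP in the gas phase. Next stands a reaction energy of -35.4 kcal/mol in electronic energy between the separate, relaxed molecules of the two sides at ωB97X-D/def2-SVP//B3LYP-D3(BJ)/def2-SVP in the gas phase. The calculation then has a reaction energy of -32.3 kcal/mol in electronic energy between the separate, relaxed molecules of the two sides at M06-2X/6-311+G(d,p)//B3LYP-D3(BJ)/def2-SVP in the gas phase. The closing entry is a reaction energy of -32.1 kcal/mol in electronic energy between the separate, relaxed molecules of the two sides at PBE0-D3(BJ)/def2-TZVP//B3LYP-D3(BJ)/def2-SVP in the gas phase.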